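`Nc1nccc(-c2s[c:1]([C@H:7]3[NH:5][CH2:8][CH2:2][O:3][CH2:6]3)nc2-c2cc(Cl)cc(NS(=O)(=O)c3cc(F)ccc3F)c2F)n1`

This molecule is built around a thiazole, with other rings joined to it by single bonds. The thiazole carbon next to sulfur carries an aminopyrimidine. The neighbouring thiazole carbon carries a phenyl ring bearing chlorine, fluorine and a sulfonamide nitrogen, whose sulfur leads on to a difluorophenyl ring. The thiazole carbon C1, between sulfur and the ring nitrogen, is bonded to C7 of a morpholine.

`Nc1nccc(-c2s[c:1]([C@H:7]3[NH:5][CH2:8][CH2:2][O:3][CH2:6]3)nc2-c2cc(Cl)cc(NS(=O)(=O)c3cc(F)ccc3F)c2F)n1`

The atoms that move run C7-C6-O3-C2-C8-N5, and N5 carries H5. The step is a morpholine ring leaving its chair. C1 on C7 is equatorial and H5 on N5 is axial in the starting chair. Both energies and geometries were taken from a neural network potential, OrbMol v2. From the chair the ring goes over to a twist-boat.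

The forecaster began from the ring itself: with an oxygen and a nitrogen in it, short carbon-oxygen bonds and only a hydrogen on N5, it had lost some of the eclipsing and cross-ring crowding of a carbocycle, yet torsional strain still looked set to dominate the path. That led the forecaster to start from cyclohexane values for the barrier and the twist-boat penalty, then shade them for the heteroatoms. The passage was pictured as half-chair-like, with most ring atoms near a plane, and the thiazole on C7 made it slightly harder by forcing C1 through a more eclipsed position against C6 and N5. The aromatic ring could rotate out of the way, though, so that cost seemed small. In the end form C1 was placed pseudo-equatorial or isoclinal, free of any severe flagpole contact, and H5 stayed near the thiazole ring nitrogen, a weak contact that might survive or improve a little. Against that gain, the lone pairs on nitrogen and oxygen lost some of their favourable staggered arrangement. The distant aryl sulfonamide was written off as a spectator, and the twist-boat was committed to as a shallow minimum above the chair, with a small barrier back.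

The potential was built to copy ωB97M-V with def2-TZVPD. At the transition state the ring's puckering amplitude comes to 0.54 Å; it is 0.55 Å in the chair and 0.75 Å in the twist-boat. The angle sum at N5 moves from about 330° through 327° at the saddle point to about 325°. Barriers count from the starting form, as gas-phase electronic energy. The path crosses a saddle point 10.3 kcal/mol above the start. The path began from one starting conformer. The guess for the barrier, 10.5 kcal/mol, was 0.2 kcal/mol too high. The end lies 4.6 kcal/mol above the start. The guess of 6.5 kcal/mol for the end minus the start turned out 1.9 kcal/mol too high. The twist-boat sits behind a return barrier of 5.7 kcal/mol. Other ways out of this chair, and the other chair, were not computed.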